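The question: which bonds change when this nitrile ylide meets this cyano compound, and what barrier does the step carry?

In the reaction as drawn, `C[C:3]#[N+:5][CH2-:2].CC(C)N(C)[C:1]#[N:9]>>CC(C)N(C)[C:1]1=[N:9][CH2:2][N:5]=[C:3]1C`, a methyl group sits on C3 of the ylide, and a nitrogen carrying a methyl group and an isopropyl group sits on C1 of the other molecule.

The step drawn here, read from left to right, is a 1,3-dipolar cycloaddition of a nitrile ylide to a cyano group.

The ylide is a chain of three atoms: C3 is triply bonded to N5, which bears a formal positive charge, and N5 is joined to C2, a methylene end with two hydrogens and a formal negative charge. In the other molecule C1 is triply bonded to N9, a terminal nitrogen that carries no further group. Two bonds form. C3-C1 joins the carbon bearing the methyl group to the carbon bearing the amino nitrogen. C2-N9 joins the methylene end of the ylide to the cyano nitrogen. What is new in the product is a five-membered ring of C1, N9, C2, N5 and C3, with a double bond from C1 to N9 and another from C3 to N5; C2 is now a methylene group between two ring nitrogens, and the formal charges are gone.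

B3LYP-D3(BJ)/def2-SVP for energies, geometries and harmonic frequencies alike, ideal gases at 298.15 K and 1 atm each; in this class two molecules meet at the saddle point, and barriers count from the separated molecules. To the electronic barrier are added the changes in zero-point energy and thermal enthalpy and the entropy term, which is minus the temperature times the change in entropy. On this step a correction of +13.5 kcal/mol links the electronic barrier, 6.3 kcal/mol, to the barrier in free energy, 19.8 kcal/mol. At the saddle point the two partners travel and tumble as one body; the free motion that is lost shows in the entropy term, +12.7 kcal/mol by itself. Among 34 steps of this class the correction runs from +12.7 kcal/mol to +14.2 kcal/mol in four cases of five, with +13.3 kcal/mol as its median; the step told here lies inside that range. Adding 13.3 kcal/mol to the electronic barrier of each of these steps gave the one in free energy to within 0.9 kcal/mol in at least four cases in five: the margin to keep. Here: 19.6 kcal/mol by the sum, 19.8 kcal/mol by the calculation: 0.2 kcal/mol apart, inside the margin.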